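Look at what the forecaster saw: `[N-:3]=[N+:4]=[O:6].CCO[C:2](C)=[CH2:5]>>CCO[C@:2]1(C)[O:6][N:4]=[N:3][CH2:5]1`. The forecaster's first thought was that nitrous oxide would be a weak dipole with a rather unreactive oxygen end.

The step drawn here, read from left to right, is a 1,3-dipolar cycloaddition of nitrous oxide to an alkene.

Partner A is `[N-:3]=[N+:4]=[O:6]`, which bears N3, N4 and O6, and partner B is `[CH2:5]=[C:2](C)OCC`, which bears C2 and C5.

Read the drawing with me before going on. N3 is joined to N4 and N4 to O6, so N3 and O6 are the two ends of the chain. C2 carries the ethoxy group and a methyl group, and C5 is the methylene end of the double bond. Which bonds must form? There are two, O6-C2 and N3-C5, and they close a ring of five atoms: C2, O6, N4, N3 and C5. In the drawn product, C2-C5 drops to a single bond, and so does O6-N4.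

What would a forecaster make of the alkene? It reasoned that so weak a dipole would need a strongly electron-rich partner. It expected the ethoxy group on C2 to push electron density onto C5. The forecaster concluded that C5 would be the nucleophilic end and that C2 would be able to carry positive charge. That pairing would send C5 toward N3, while C2 would wait for O6 to close the ring.

How long should the two new bonds be at the transition state? The forecaster expected them to differ: N3-C5 should be well on its way and O6-C2 should still be long.

And the barrier? The forecaster reasoned that nitrous oxide with a plain alkene would be a demanding reaction. It expected the ethoxy group and the polarized path to bring the cost down.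

What would the transition state look like? The forecaster pictured one bond largely made and the other hardly started. It concluded that the transition state would be central.

Now you can put the drawings aside and open the calculation. Take the new carbon-oxygen bond, and begin with its finished form for scale: the calculation has O6-C2 at 1.45 Å at the product end of the path. Against that stands O6-C2 at 2.26 Å at the transition state. The forecast of 2.55 Å for O6-C2 came out 0.29 Å too long.

You can do the same for the new carbon-nitrogen bond, where the optimised structures have N3-C5 at 1.47 Å at the product end of the path, against N3-C5 at 1.97 Å at the transition state. The forecast of 2.05 Å for N3-C5 came out 0.08 Å too long, which counts as a hit.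

Lengths are one measure, and you also want a measure of bonding. Here bond orders are Wiberg bond orders in the IAO basis and charges are IAO charges, at B3LYP-D3(BJ)/def2-SVP. In the optimised structure, the bond order of N3-C5 at the transition state, 0.47, is larger than that of O6-C2, 0.22. The bonds that the partners brought along stand at a bond order of 1.39 for O6-N4 at the transition state, a bond order of 1.39 for C2-C5 and a bond order of 2.04 for N3-N4.

How far have the two new bonds come on their way to the product? O6-C2 has made 24% of its change in bond order, and N3-C5 has made 48% of its change in bond order. The two forming bonds have made 36% of their change in bond order on average. The blind forecast that the transition state would be central does not hold: the transition state is early. The path runs in one stage, and along the path N3-C5 changes before O6-C2.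

Now turn to the frontier orbitals. Partner A offers the HOMO of partner A at -9.4 eV at B3LYP-D3(BJ)/def2-SVP and the LUMO of partner A at -0.5 eV at B3LYP-D3(BJ)/def2-SVP. Partner B offers the HOMO of partner B at -6.1 eV at B3LYP-D3(BJ)/def2-SVP and the LUMO of partner B at 0.9 eV at B3LYP-D3(BJ)/def2-SVP. Which pairing has the narrower gap? The gap from the HOMO of partner A to the LUMO of partner B at B3LYP-D3(BJ)/def2-SVP, 10.3 eV, is larger than the gap from the HOMO of partner B to the LUMO of partner A at B3LYP-D3(BJ)/def2-SVP, 5.6 eV. Does charge move between the partners? Partner B has given up 0.27 e of charge at the transition state, and partner A has taken up 0.27 e of charge at the transition state.

What remains is the energy. From here on, energies are given in electronic energy at ωB97M-V/def2-TZVP//B3LYP-D3(BJ)/def2-SVP in the gas phase and a barrier is counted from the complex of the two partners, unless something else is named. How does the whole step stand? The calculation puts it at a reaction energy of -11.9 kcal/mol at ωB97M-V/def2-TZVP//B3LYP-D3(BJ)/def2-SVP in the gas phase, in electronic energy, between the minima at the two ends of the path.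

What does it cost each partner to take on its shape at the pass? The electronic distortion energy of partner A at B3LYP-D3(BJ)/def2-SVP in the gas phase, 36.1 kcal/mol, is larger than that of partner B, 10.2 kcal/mol. Against these two costs stands an electronic interaction energy of -23.1 kcal/mol between the two distorted partners at the transition state at B3LYP-D3(BJ)/def2-SVP in the gas phase. The 36.1 kcal/mol of electronic energy to distort partner A, the 10.2 kcal/mol of electronic energy to distort partner B and the electronic interaction energy of -23.1 kcal/mol between them add up to the barrier of 23.2 kcal/mol in electronic energy above the separated molecules at B3LYP-D3(BJ)/def2-SVP in the gas phase.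

One number is still open, and you have been waiting for it. The last figure of the case is a barrier of 31.6 kcal/mol at ωB97M-V/def2-TZVP//B3LYP-D3(BJ)/def2-SVP in the gas phase, in electronic energy, above the complex of the two partners. The blind forecast of 23.0 kcal/mol for the barrier in electronic energy above the complex of the two partners at ωB97M-V/def2-TZVP//B3LYP-D3(BJ)/def2-SVP in the gas phase came out 8.6 kcal/mol too low.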